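Start with the groups that sit on the reacting atoms in this reaction: `Cc1ccc([N:8]=[N+:9]=[N-:5])cc1.C[C:7]1=[CH:2]C1>>Cc1ccc([N:8]2[N:9]=[N:5][C@@:7]3(C)C[C@@H:2]23)cc1`. As drawn, from left to right, this step is a 1,3-dipolar cycloaddition of an azide to an alkene. What do you see on the azide? Its three nitrogens form a chain, N8, N9, N5. N8 carries a benzene ring, and that ring has a methyl group in the para position. N9 bears the formal positive charge, and N5, at the end of the chain, bears the formal negative charge.

Now the partner. What is it? It is a methylcyclopropene, a three-membered carbon ring with its double bond between C7 and C2. C7 carries a methyl group, C2 carries one hydrogen, and both are joined to the methylene carbon of the ring, which takes no part in the bond changes.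

Which atoms meet? Read the labels across the arrow. N8 is bonded to C2 in the product, and N5 is bonded to C7, so two bonds form, N8-C2 and N5-C7. Which drawn bonds change to make room for them? N8-N9 drops to a single bond, and C2-C7 drops to a single bond. Nothing leaves: every atom of both reactants is still there on the right.

What is new in the product? A ring of N8, N9, N5, C7 and C2, sharing the C2-C7 bond with the three-membered ring. The formal charges are gone from the drawing. C7 now bears N5 beside its methyl group, and C2 bears N8 beside its hydrogen.

Both barriers are electronic energies in the gas phase, counted from the separated molecules, on geometries from B3LYP-D3(BJ)/def2-SVP. Between B3LYP-D3(BJ)/def2-SVP and ωB97M-V/def2-TZVP this step's barrier moves by +5.6 kcal/mol: from 10.3 kcal/mol to 15.9 kcal/mol. Among the 443 steps of its class computed alike the median move is +6.3 kcal/mol; between +5.4 kcal/mol and +7.2 kcal/mol lie eight of ten: this step lies inside that span. The barrier at B3LYP-D3(BJ)/def2-SVP with the class's median added came within 0.9 kcal/mol of the barrier at ωB97M-V/def2-TZVP in eight of ten or more of these steps: allow for as much on a next step of the class. On this step itself 10.3 kcal/mol with the median added gives 16.6 kcal/mol, 0.7 kcal/mol from the 15.9 kcal/mol at ωB97M-V/def2-TZVP: within that allowance.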